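Bonds to track in `CC[C@H:5]([CH:7]=[CH2:8])[S:2][C:9]#[N:6]>>CC/[CH:5]=[CH:7]\[CH2:8][N:6]=[C:9]=[S:2]`: N6-C8 forms and S2-C5 breaks. Reading the left side, S2 is bonded to C5, and C5 also carries the ethyl group and the alkene carbons C7 and C8. C9 stands between S2 and N6, with a triple bond to N6. On the right side, N6 is bonded to the methylene carbon C8, and C9 has double bonds to both N6 and S2. The drawing also shows that C9-S2 rises to a double bond, C5-C7 rises to a double bond and C7-C8 drops to a single bond, while N6-C9 is drawn triple on the left and double on the right. Going round S2, C5, C7, C8, N6 and C9 gives a ring of six atoms at the transition state.

As drawn, from left to right, this step is a [3,3]-sigmatropic rearrangement of an allylic cyanate or thiocyanate to an isocyanate or isothiocyanate.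

Note to self: one saddle point can carry several barrier numbers, all of them correct. How high is this one? From which minimum does the count start? How far does the number move across levels on the same geometries, and how far across continuum media?

Convention for these notes: the level is ωB97M-V/def2-TZVP//B3LYP-D3(BJ)/def2-SVP in the gas phase and the energies are given in electronic energy, unless something else is named; a barrier is counted from the reactant at its lowest located minimum. On that count, the step has a barrier of 26.7 kcal/mol above the reactant at its lowest located minimum, in electronic energy at ωB97M-V/def2-TZVP//B3LYP-D3(BJ)/def2-SVP in the gas phase.

The reactant here is one molecule, so there are no separated partners to count from. The path itself begins in a minimum of its own. From that starting point, the step has a barrier of 26.0 kcal/mol above the minimum at the reactant end of the path, in electronic energy at ωB97M-V/def2-TZVP//B3LYP-D3(BJ)/def2-SVP in the gas phase.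

Next comes the level of theory, with the geometries held fixed. The barrier in electronic energy above the reactant at its lowest located minimum in the gas phase, always with the saddle point and the minima on both sides as optimised at B3LYP-D3(BJ)/def2-SVP, comes to 18.0 kcal/mol at B3LYP-D3(BJ)/def2-SVP, 25.1 kcal/mol at M06-2X/6-311+G(d,p), 25.1 kcal/mol at ωB97X-D/6-311+G(d,p), 26.2 kcal/mol at ωB97X-D/def2-TZVP and 26.7 kcal/mol at ωB97M-V/def2-TZVP.

For the shifts, the reference is the level of the geometry itself. Going from B3LYP-D3(BJ)/def2-SVP to M06-2X/6-311+G(d,p)//B3LYP-D3(BJ)/def2-SVP, in electronic energy in the gas phase, raises the barrier, counted from the reactant at its lowest located minimum, by 7.1 kcal/mol. Against the same reference, going from B3LYP-D3(BJ)/def2-SVP to ωB97X-D/6-311+G(d,p)//B3LYP-D3(BJ)/def2-SVP, in electronic energy in the gas phase, raises the barrier, counted from the reactant at its lowest located minimum, by 7.1 kcal/mol. The third comparison is this one: going from B3LYP-D3(BJ)/def2-SVP to ωB97X-D/def2-TZVP//B3LYP-D3(BJ)/def2-SVP, in electronic energy in the gas phase, raises the barrier, counted from the reactant at its lowest located minimum, by 8.2 kcal/mol.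

Last comes the medium, with four continuum settings to go through. Start with one solvent under both of its models. At B3LYP-D3(BJ)/def2-SVP, in electronic energy, a conductor-like polarizable continuum model of toluene in place of the gas phase moves the barrier, counted from the reactant at its lowest located minimum, by 0.2 kcal/mol, which counts as about the same. At B3LYP-D3(BJ)/def2-SVP, in electronic energy, the SMD (solvation model based on density) continuum model of toluene in place of the gas phase lowers the barrier, counted from the reactant at its lowest located minimum, by 1.5 kcal/mol. Then the second solvent gets the same treatment. At B3LYP-D3(BJ)/def2-SVP, in electronic energy, a conductor-like polarizable continuum model of acetonitrile in place of the gas phase moves the barrier, counted from the reactant at its lowest located minimum, by 0.4 kcal/mol, which counts as about the same. At B3LYP-D3(BJ)/def2-SVP, in electronic energy, the SMD (solvation model based on density) continuum model of acetonitrile in place of the gas phase lowers the barrier, counted from the reactant at its lowest located minimum, by 1.8 kcal/mol.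

Now the far end of the path, where the isothiocyanate stands. The step ends with a -3.3 kcal/mol reaction energy between the minima at the two ends of the path, in electronic energy at ωB97M-V/def2-TZVP//B3LYP-D3(BJ)/def2-SVP in the gas phase. The step also shows a -11.2 kcal/mol reaction energy between the minima at the two ends of the path, in electronic energy at B3LYP-D3(BJ)/def2-SVP in the gas phase.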